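Which bonds change in `Br/[CH:6]=[CH:4]/[CH2:9][N:3]=[N+:5]=[N-:2]>>Br[C@@H:6]([N:2]=[N+:5]=[N-:3])[CH:4]=[CH2:9]`, and where does this step stand in its class? A bromine atom sits on C6, and the azide group sits, through N3, on the methylene carbon C9; C4, bearing one hydrogen, lies between them. The step drawn here, read from left to right, is a [3,3]-sigmatropic shift of an allylic azide (Winstein rearrangement). The reactant is a three-carbon chain in which C6 is double-bonded to C4 and C4 singly bonded to C9. Its azide chain runs from N3 through N5, the central nitrogen with the formal positive charge, to N2, the terminal nitrogen with the formal negative charge. The product is a bromo-substituted allylic azide: the azide group stands on C6 through N2, and C9 is a terminal methylene end. On the product side N2-C6 is a new bond and N3-C9 is gone. C9-C4 rises to a double bond, and C4-C6 drops to a single bond. N3 is now the terminal nitrogen and bears the formal negative charge. In the product C6 carries four different groups and is a stereocentre, with its configuration as drawn. The comparison is of electronic energies in the gas phase; one set of geometries, optimised at B3LYP-D3(BJ)/def2-SVP, serves both levels; each reaction energy is taken between the reactant and the product, each at its lowest located minimum. At B3LYP-D3(BJ)/def2-SVP this step's reaction energy is -1.7 kcal/mol; at ωB97M-V/def2-TZVP it is -1.0 kcal/mol, a shift of +0.7 kcal/mol. In this class, with 108 steps counted, the shift has its median at -1.6 kcal/mol; -2.5 kcal/mol to -0.5 kcal/mol holds eight of ten; this step is among those counted and lies over that span. As to a further step of the class, the reaction energy at ωB97M-V/def2-TZVP is estimated as the one at B3LYP-D3(BJ)/def2-SVP less 1.6 kcal/mol, with a margin of 1.1 kcal/mol, as far as that span reaches from the median; it is the shift's spread that the margin measures: how near either level comes to the true value is another matter. For this step the rule yields -1.7 kcal/mol less 1.6 kcal/mol, that is -3.3 kcal/mol; the calculation at ωB97M-V/def2-TZVP has -1.0 kcal/mol, a gap of 2.3 kcal/mol, outside the margin.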